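Note to self on one swapped group. The diene is `C=CC(=C)C` in the methyl member and `C=CC(=C)C(F)(F)F` in the trifluoromethyl member, and the other molecule is `CC(=O)/C=C/Cl` in both. With labels, the methyl reaction reads `C[C:5]([CH:9]=[CH2:8])=[CH2:4].CC(=O)/[CH:7]=[CH:6]/Cl>>CC(=O)[C@@H:7]1[CH2:8][CH:9]=[C:5](C)[CH2:4][C@H:6]1Cl`, and the trifluoromethyl member carries the same labels. C6 bears the chlorine and C7 the acetyl group. The varied group sits on C5, an inner carbon of the diene. C5 forms no new bond to the other molecule, but its neighbour C4 does. The change therefore sits next to an atom that gains a bond. Two bonds form, C4-C6 and C8-C7, and they close a ring of six atoms. C9-C5 rises to a double bond, while C8-C9, C5-C4 and C7-C6 drop to single bonds.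

From the structures alone, the forecaster expected everything to come down to what the group on C5 does to the diene. The forecaster reasoned that the methyl group would feed electron density into the diene and strengthen its main frontier interaction with the electron-poor enone. The forecaster expected the trifluoromethyl group to pull electron density out of the diene, and that should make the diene a poorer nucleophile toward the same enone. The forecaster concluded that the methyl member would have the lower barrier. The forecaster guessed a size for the gap as well.

Before any energy: what follows is electronic energy at ωB97M-V/def2-TZVP on geometries from B3LYP-D3(BJ)/def2-SVP in the gas phase wherever nothing else is named, with each barrier counted from the separated molecules. Each member's transition state is the exo one; the endo paths are not compared here. On the direction of the effect: the blind forecast that the methyl member would have the lower barrier does not hold: the barrier in electronic energy above the separated molecules at ωB97M-V/def2-TZVP//B3LYP-D3(BJ)/def2-SVP in the gas phase for the methyl member, 17.8 kcal/mol, is higher than that for the trifluoromethyl member, 16.6 kcal/mol. The blind forecast of 3.0 kcal/mol for the gap by which the methyl member would lie below the other, both barriers taken in electronic energy above the separated molecules at ωB97M-V/def2-TZVP//B3LYP-D3(BJ)/def2-SVP in the gas phase, came out 4.2 kcal/mol too large. Put from one member to the other, the calculation has it that the barrier in electronic energy above the separated molecules at ωB97M-V/def2-TZVP//B3LYP-D3(BJ)/def2-SVP in the gas phase of the trifluoromethyl member lies 1.2 kcal/mol below that of the methyl member.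

Now each transition state, bond by bond. Charges are IAO charges and bond orders are Wiberg bond orders in the IAO basis, at B3LYP-D3(BJ)/def2-SVP. The group stands next to C4. The bond to ask about next is C4-C6. The optimised structures have it that C4-C6 at the transition state of the trifluoromethyl member, 2.12 Å, is longer than that bond at the transition state of the methyl member, 2.08 Å. Then C8-C7, the bond at the other end of the diene: C8-C7 at the transition state of the methyl member, 2.48 Å, is longer than that bond at the transition state of the trifluoromethyl member, 2.40 Å. Within the methyl member, C4-C6 at the transition state of the methyl member, 2.08 Å, is shorter than C8-C7, 2.48 Å, and at the transition state of the methyl member, C4-C6 is further along than C8-C7. Within the trifluoromethyl member, C8-C7 at the transition state of the trifluoromethyl member, 2.40 Å, is longer than C4-C6, 2.12 Å. For the position on the path, the transition state is early in both members.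

Next, the charges at the reacting atoms. The calculation has -0.22 e on C7 at the transition state of the methyl member, and beside it -0.20 e on C7 at the transition state of the trifluoromethyl member. The two members are about the same in the charge on C8, the charge on C4 and the charge on C6, all at the transition state.

As for where the step ends, the reaction energy in electronic energy between the separate, relaxed molecules of the two sides at ωB97M-V/def2-TZVP//B3LYP-D3(BJ)/def2-SVP in the gas phase for the methyl member, -48.9 kcal/mol, is higher than that for the trifluoromethyl member, -51.1 kcal/mol. For comparison, the barrier in electronic energy above the separated molecules at B3LYP-D3(BJ)/def2-SVP in the gas phase for the methyl member, 10.6 kcal/mol, and that for the trifluoromethyl member, 10.0 kcal/mol, are about the same.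

Does the C8-C7 distance go along with the barrier here?

In this pair the lower barrier in electronic energy above the separated molecules at ωB97M-V/def2-TZVP//B3LYP-D3(BJ)/def2-SVP in the gas phase goes with the shorter C8-C7 distance at the transition state.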